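`C[CH:4](C)[C:2](C)(C)[Se@:8](C)=[O:7]`

The bonds to keep an eye on are H4-O7, H4-C4, C2-Se8 and C4-C2, and all of them sit in this one reaction as drawn: `C[CH:4](C)[C:2](C)(C)[Se@:8](C)=[O:7]>>C[C:4](C)=[C:2](C)C.C[Se:8][OH:7]`. As drawn, from left to right, this step is a selenoxide syn elimination.

The left side of the arrow has one molecule, `C[CH:4](C)[C:2](C)(C)[Se@:8](C)=[O:7]`, and no base, acid or second partner is drawn with it. I read it the way I read any scheme, from the heteroatom outward. Se8 carries three groups: a methyl group, the oxygen O7 drawn doubly bonded to it, and the carbon C2. Se8 is also drawn with a defined configuration. C2 carries two methyl groups besides the selenium, and it has no hydrogen of its own. Its neighbour C4 is joined to it by a single bond as drawn. C4 carries two methyl groups as well, and its one remaining substituent is the hydrogen H4. So both reacting carbons are branched, and the skeleton of six carbons has a methyl pair at each end of the C4-C2 link.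

Now the changes, one bond at a time. H4-O7 forms, and the hydrogen that sat on C4 ends up on the oxygen of the selenium group. H4-C4 breaks. C2-Se8 breaks, and the selenium parts from the carbon skeleton. C4-C2 rises to a double bond, and Se8-O7 drops to a single bond. That makes one bond formed, two broken, one raised in order and another lowered, all in the same step, and the methyl groups on C2 and C4 keep their hydrogens as drawn.

The right side has two molecules. One is the alkene `C[C:4](C)=[C:2](C)C`. The six carbons of the skeleton stay joined in it, and each alkene carbon, C2 and C4, carries two methyl groups and no hydrogen. The other is `C[Se:8][OH:7]`, which is methaneselenenic acid. Se8 keeps its methyl group and its oxygen O7 in that product, and O7 now carries the former H4. The drawing shows no formal charge on any atom on either side of the arrow.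

How far a bond has come means the share that it has made of its change in Wiberg bond order between the path's two ends; energies are electronic, at B3LYP-D3(BJ)/def2-SVP, in the gas phase, counted from the minimum at the reactant end of the path. 14.5 kcal/mol up to the saddle point, -12.8 kcal/mol from end to end of the path. The saddle point has H4-O7 at 1.36 Å (bond order 0.35), H4-C4 at 1.27 Å (bond order 0.54) and C2-Se8 at 2.58 Å (bond order 0.39). The 73 steps of its class, computed alike, have a median of 46% for how far the three forming and breaking bonds have come at the saddle point, and eight of ten lie between 44% and 48%; here it is 44% on the mean: this step lies at the lower edge of that span, within a point of its end. Of these steps the half with a reaction energy of -6.7 kcal/mol or under has its saddle points at a median of 46%, the other half at 47%: within a point of each other: in this class the two halves do not part; this step is of the more downhill half. Its class beside two others computed alike, in the order of their median reaction energies; each gives that median and the median of how far the bonds have come at the saddle points: a retro-Diels-Alder loss of dinitrogen from the bicyclic adduct of an azine and an alkene, 214 steps: -35.3 kcal/mol, 39%; a 1,3-dipolar cycloaddition of an azimine to an alkene, 202 steps: -29.3 kcal/mol, 39%; this step's class, 73 steps: -6.7 kcal/mol, 46%. A next step of this step's class has 2 points to allow for around the class's median: eight of ten or more of its steps keep within that. This step's barrier is better taken from ωB97M-V/def2-TZVP, which on the same geometries gives 23.5 kcal/mol.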